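Question: describe what happens to the bonds of the ring in the step `c1ccc([C:2]2=[N:5][C@@H:8](c3ncco3)[CH2:9]2)cc1>>c1ccc([C:2](/[N:5]=[CH:8]\c2ncco2)=[CH2:9])cc1`, and state how high the saddle point lies.

At the saddle point, how much of the ring bond C9-C8 is left?

As drawn, from left to right, this step is a four-electron ring opening of a 1-azetine.

The reactant holds a ring of four atoms, three carbons and one nitrogen. C2 carries the phenyl group and a double bond to N5. C8 carries the oxazole ring and one hydrogen. C9 is a methylene group joined to both C8 and C2. The product is an open chain that runs from the methylene end C9 through C2 and N5 to C8, with the phenyl group still on C2 and the oxazole ring still on C8.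

Reading the two drawings against each other gives four changes. C9-C8 breaks. C9-C2 rises to a double bond and N5-C8 rises to a double bond. C2-N5 drops to a single bond.

Do these four changes run along one path, or does an intermediate stand between the two drawings? The path has a single stage.

How far has each bond moved at the saddle point, and do the two ends of the breaking bond take up charge as they part? The charges are IAO charges and the bond orders are of Wiberg's kind, in the IAO basis. The optimised structures have C9-C8 at 1.57 Å at the reactant end of the path and C9-C8 at 2.16 Å at the transition state. At that same point the calculation has a C9-C8 bond order of 0.52, and C9-C8 has covered 48% of the way to its product bond order. The three other bonds that change show a C9-C2 bond order of 1.28, an N5-C8 bond order of 1.31 and a C2-N5 bond order of 1.51. The transition state is central.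

For the methylene carbon the calculation has a charge of -0.29 e on C9 at the reactant end of the path and a charge of -0.33 e on C9 at the transition state. Its old partner has a charge of -0.01 e on C8 at the reactant end of the path and a charge of 0.04 e on C8 at the transition state.

How high does the saddle point lie? For that height, energies are given in electronic energy at B3LYP-D3(BJ)/def2-SVP in the gas phase, unless something else is named, and a barrier is counted from the reactant at its lowest located minimum. With the saddle point and the minima on both sides kept as optimised at B3LYP-D3(BJ)/def2-SVP, the barrier in electronic energy above the reactant at its lowest located minimum in the gas phase comes to 33.8 kcal/mol at B3LYP-D3(BJ)/def2-SVP, 38.1 kcal/mol at M06-2X/def2-TZVP, 36.6 kcal/mol at PBE0-D3(BJ)/def2-TZVP and 40.5 kcal/mol at ωB97X-D/def2-SVP.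

Does a continuum medium move this climb? Going from the gas phase to the SMD (solvation model based on density) continuum model of acetonitrile at B3LYP-D3(BJ)/def2-SVP, in electronic energy, raises the barrier, counted from the reactant at its lowest located minimum, by 1.1 kcal/mol. Going from the gas phase to the SMD (solvation model based on density) continuum model of toluene at B3LYP-D3(BJ)/def2-SVP, in electronic energy, moves the barrier, counted from the reactant at its lowest located minimum, by 1.0 kcal/mol, which counts as about the same.

Where does the step end? It closes with a -2.1 kcal/mol reaction energy in electronic energy between the separate, relaxed molecules of the two sides at B3LYP-D3(BJ)/def2-SVP in the gas phase. B3LYP-D3(BJ)/def2-SVP puts this step's reaction energy too low: on the same geometries ωB97M-V/def2-TZVP gives +3.9 kcal/mol. In electronic energy the step is therefore uphill, not downhill. ωB97M-V/def2-TZVP also gives this step a barrier of 38.7 kcal/mol, though there it is not clearly the better level.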